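`O=[N+]([O-])/[CH:3]=[CH:7]/[CH:6]=[CH:2]\[CH:9]=[C:1]=O`

The bond to make is C1-C3, in `O=[N+]([O-])/[CH:3]=[CH:7]/[CH:6]=[CH:2]\[CH:9]=[C:1]=O>>O=[N+]([O-])[C@H:3]1[C:1](=O)[CH:9]=[CH:2][CH:6]=[CH:7]1`; no bond on the drawing breaks. The step drawn here, read from left to right, is a six-electron ring closure of a dienylketene to a cyclohexa-2,4-dienone. The left side is an open chain of six carbons, running C3, C7, C6, C2, C9, C1. C1 is the central carbon of the ketene unit, double-bonded to C9 and to its oxygen. C3 is the other chain end and carries the nitro group and one hydrogen. The drawing has C7 and C9 cis across C2-C6, and the nitro group and C6 trans across C3-C7. The right side is a six-membered carbon ring carrying a ketone and a nitro group. In it C1 is the ketone carbon, bonded to C3 and C9 and double-bonded to oxygen. C3 now bears the nitro group, one hydrogen, C1 and C7, and is drawn as a stereocentre with a defined configuration. C1-C9 drops to a single bond, C2-C6 drops to a single bond, and C3-C7 drops to a single bond. C2-C9 rises to a double bond, and C6-C7 rises to a double bond. Electronic energies in the gas phase are used throughout; only the level of the energy changes: the geometries are those of B3LYP-D3(BJ)/def2-SVP; by reaction energy is meant the difference between the minima at the two ends of the path. The reaction energy of this step is -20.0 kcal/mol at M06-2X/def2-TZVP, -22.7 kcal/mol at ωB97M-V/def2-TZVP; the shift is -2.7 kcal/mol. Among the 67 steps counted for this class, the median shift is -2.0 kcal/mol, with eight of ten between -2.4 kcal/mol and -1.8 kcal/mol; this step is among those counted and lies under that span. For a further step in this class, the class's rule gives its reaction energy at ωB97M-V/def2-TZVP as the one at M06-2X/def2-TZVP less 2.0 kcal/mol, with a margin of 0.4 kcal/mol (how far the span above reaches from its median); such a margin covers the move from one level to the other and says nothing of the error left at the second. For this step the rule yields -20.0 kcal/mol less 2.0 kcal/mol, that is -22.0 kcal/mol; the calculation at ωB97M-V/def2-TZVP has -22.7 kcal/mol; 0.7 kcal/mol apart, outside the margin.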